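I start at the reactant end, with two molecules and nothing joined between them yet. I write the step down as drawn: `FC(F)(F)C[C:4](CC(F)(F)F)=[O+:7][O-:5].FC(F)C[OH:3]>>FC(F)C[O:3][C:4](CC(F)(F)F)(CC(F)(F)F)[O:7][OH:5]`. As drawn, from left to right, this step is an addition of the O-H bond of a single water or alcohol molecule across a carbonyl oxide, computed in the gas phase.

Now I read the structures. The carbonyl oxide is `FC(F)(F)C[C:4](CC(F)(F)F)=[O+:7][O-:5]`. C4 carries two methylene arms, and each arm ends in a trifluoromethyl group. C4 is double-bonded to O7. O7 carries the formal plus charge and is bonded to O5. O5 carries the formal minus charge and holds no hydrogen. The alcohol is `FC(F)C[OH:3]`. O3 holds H3, and O3 also holds a methylene carbon that leads to a difluoromethyl group. The product is `FC(F)C[O:3][C:4](CC(F)(F)F)(CC(F)(F)F)[O:7][OH:5]`. C4 now has four single bonds: to O3, to O7 and to the two methylene arms. O7 links C4 to O5, and O5 holds the former H3.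

I list what must change. C4-O3 forms. O5-H3 forms. O3-H3 breaks. C4-O7 drops to a single bond. So two bonds form and one breaks, and H3 must travel from O3 to O5.

I commit to that reading and turn to the calculation. What follows is electronic energy at B3LYP-D3(BJ)/def2-SVP in the gas phase, with each barrier counted from the complex of the two partners, wherever nothing else is named. The charges are IAO charges and the bond orders are of Wiberg's kind, in the IAO basis.

I now look at C4-O3, O5-H3 and O3-H3, the three bonds drawn as forming or breaking. At 2% of the stretch of the path in which the bonds change, the electronic energy at B3LYP-D3(BJ)/def2-SVP in the gas phase is 7.1 kcal/mol above the complex of the two partners, with C4-O3 at 2.30 Å (bond order 0.13), O5-H3 at 1.72 Å (0.14), O3-H3 at 1.00 Å (0.74).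

Where does the transition state lie? The transition state lies at 30% of the stretch of the path in which the bonds change.

How high is it? In the calculation, the climb to it comes out as a 9.8 kcal/mol barrier in electronic energy above the complex of the two partners at B3LYP-D3(BJ)/def2-SVP in the gas phase. Beside it I place a 10.2 kcal/mol barrier in electronic energy above the complex of the two partners at ωB97M-V/def2-TZVP//B3LYP-D3(BJ)/def2-SVP in the gas phase.

How far have the bond changes come there? Judged by how far the bond changes have come at the transition state, 29% on average (under 40% early, over 60% late), the transition state is early; the per cent of the stretch says where it lies on the way, which is another measure.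

Do the bonds change together or one after the other? Along the path O5-H3 and O3-H3 change together.

How do O5-H3 and O3-H3 stand against each other at the transition state? O5-H3 and O3-H3 are about equally far along at the transition state.

Where does each bond reach its midpoint? O5-H3 is half changed at 36% of the stretch of the path in which the bonds change, O3-H3 is half changed at 37% of that stretch, and C4-O3 is half changed at 38% of that stretch.

I go on along the path. The bonds to read are still O5-H3, O3-H3 and C4-O3. At 49% of the stretch of the path in which the bonds change, the electronic energy at B3LYP-D3(BJ)/def2-SVP in the gas phase is 0.4 kcal/mol below the complex of the two partners, with C4-O3 at 1.86 Å (bond order 0.63), O5-H3 at 1.01 Å (0.69), O3-H3 at 1.53 Å (0.19).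

From the point at 49% of that stretch the energy has 28.4 kcal/mol yet to fall to the minimum at the product end of the path. The path has a reaction energy of -28.8 kcal/mol in electronic energy between the minima at the two ends of the path at B3LYP-D3(BJ)/def2-SVP in the gas phase.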